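Notes to self on one ring closure with two names. Both paths start from the same two molecules, the diene `C1CC12[CH:5]=[CH:7][CH:1]=[CH:8]2` and the dienophile `c1ccc([CH:2]=[S:3])cc1`. The diene is a five-membered ring with a three-membered ring attached at one spiro carbon, and that spiro carbon is bonded to C5 and C8. Its double bonds are C5-C7 and C1-C8, joined through the single bond C7-C1. The dienophile has its double bond between C2 and S3, and C2 carries the phenyl group and one hydrogen.

Written out as a reaction, the endo case reads `C1CC12[CH:5]=[CH:7][CH:1]=[CH:8]2.c1ccc([CH:2]=[S:3])cc1>>c1ccc([C@@H:2]2[C@H:5]3C4(CC4)[C@H:8]([CH:1]=[CH:7]3)[S:3]2)cc1`. Two bonds form, C5-C2 and C8-S3. C7-C1 rises to a double bond, while C5-C7, C1-C8 and C2-S3 each drop to a single bond. Read off the drawing, C5 and C8 end up as bridgeheads joined by three bridges: the two carbons C7 and C1, the pair C2 and S3, and the spiro carbon, which keeps its three-membered ring. At the transition state, the reacting atoms C5, C7, C1, C8, S3 and C2 form a ring of six atoms on either path.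

The bonds are the same on both paths, and the fork is one of name: endo or exo, with phenyl as the reference group. The endo product is `[CH:1]1=[CH:7][C@H:5]2[C@@H:2](c3ccccc3)[S:3][C@@H:8]1C21CC1` and the exo product is `[CH:1]1=[CH:7][C@H:5]2[C@H:2](c3ccccc3)[S:3][C@@H:8]1C21CC1`. The two drawings differ in the configuration at C2.

Open questions for this pair. How high is each barrier? Which path has the smaller one, and by how much? How evenly do the two new bonds grow at each saddle point? Do the two products differ in energy?

Start with the saddle points, and fix the vocabulary: the charges are IAO charges and the bond orders are of Wiberg's kind, in the IAO basis, at B3LYP-D3(BJ)/def2-SVP. As for their place along the reaction coordinate, the transition state is central in both paths. Set side by side, the two paths are about the same in the mean share of their change in bond order that the two forming bonds have made, the charge on C5, the charge on C8 and the charge on C2, all at the transition state.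

Now the heights. The setting, unless another is named: electronic energy, ωB97M-V/def2-TZVP//B3LYP-D3(BJ)/def2-SVP, the gas phase, with a barrier measured from the separated molecules. Going across the fork, from the exo path to the endo path the barrier in electronic energy above the separated molecules at ωB97M-V/def2-TZVP//B3LYP-D3(BJ)/def2-SVP in the gas phase goes down by 1.8 kcal/mol, from 7.4 kcal/mol to 5.6 kcal/mol. For the pair of paths on this sheet of numbers, the verdict is short: the endo path is favoured over the exo path, of the paths computed.

What differs at the two saddle points? One thing to look at is the balance between the two new bonds. In the calculation, the synchronicity at the exo transition state, 0.98, is larger than that at the endo transition state, 0.92. Looking at the exo structure alone, C8-S3 and C5-C2 are about equally far along at the exo transition state.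

S3 is the one atom of the six that is no carbon, and it is the next place to look. The endo structure carries S3 with a charge of -0.06 e at the endo transition state, and the exo structure carries S3 with a charge of -0.08 e at the exo transition state.

Do the two products part in energy? Computed for the whole reaction, the reaction energy in electronic energy between the separate, relaxed molecules of the two sides at ωB97M-V/def2-TZVP//B3LYP-D3(BJ)/def2-SVP in the gas phase on the exo path, -25.7 kcal/mol, and that on the endo path, -26.6 kcal/mol, are about the same.

One last pair of barriers, from the method behind the optimised geometries, to read beside the gap above: the barrier in electronic energy above the separated molecules at B3LYP-D3(BJ)/def2-SVP in the gas phase on the endo path, 1.3 kcal/mol, is lower than that on the exo path, 2.9 kcal/mol.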